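Take the reaction as drawn: `COC(=O)[C:4]1=[CH:9]C[CH:1]=[CH:2]1.FC[CH:7]=[O:8]>>COC(=O)[C:4]1=[CH:2][C@@H:1]2C[C@H:9]1[C@@H:7](CF)[O:8]2`. On the left stands a five-membered carbon ring with two double bonds, C9-C4 and C2-C1, joined to each other through the C4-C2 single bond. The ester group stands on C4, an inner carbon of this diene, right next to C9, one of the two diene ends. The other end, C1, carries a hydrogen and sits two atoms away from the ester-bearing carbon. A methylene group links C1 and C9 and closes the ring. The partner, `[O:8]=[CH:7]CF`, brings a carbonyl group, C7-O8, and C7 carries a hydrogen and a fluoromethyl group.

Reading across the arrow, two bonds form: C9-C7 and C1-O8. C7-O8 drops to a single bond. C9-C4 and C2-C1 each drop to a single bond, and C4-C2 rises to a double bond, which leaves the ester group on a ring double bond in the bridged product. The step drawn here, read from left to right, is a hetero-Diels-Alder reaction of a diene with a heterodienophile.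

The saddle point and the minima on both sides were optimised at B3LYP-D3(BJ)/def2-SVP, and every other level here is a single point on those geometries. At the saddle point the reacting atoms form a ring of six atoms, and the transition state is exo. How high is the barrier at each level? How far apart do the numbers stand from one level to the next? And what does the reaction energy come to at each?

Unless something else is named, barriers are counted from the separated molecules and given in electronic energy, in the gas phase, at B3LYP-D3(BJ)/def2-SVP. The level of the optimisation itself yields a barrier that comes to 14.5 kcal/mol in electronic energy above the separated molecules at B3LYP-D3(BJ)/def2-SVP in the gas phase. The first single point brings a barrier that comes to 21.7 kcal/mol in electronic energy above the separated molecules at B3LYP/def2-SVP//B3LYP-D3(BJ)/def2-SVP in the gas phase. The second single point brings a barrier that comes to 20.4 kcal/mol in electronic energy above the separated molecules at M06-2X/def2-TZVP//B3LYP-D3(BJ)/def2-SVP in the gas phase.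

Now the product side of the step. The optimisation level yields a reaction energy that comes to -14.0 kcal/mol in electronic energy between the separate, relaxed molecules of the two sides at B3LYP-D3(BJ)/def2-SVP in the gas phase. The first single point brings a reaction energy that comes to -7.4 kcal/mol in electronic energy between the separate, relaxed molecules of the two sides at B3LYP/def2-SVP//B3LYP-D3(BJ)/def2-SVP in the gas phase. The second brings a reaction energy that comes to -13.9 kcal/mol in electronic energy between the separate, relaxed molecules of the two sides at M06-2X/def2-TZVP//B3LYP-D3(BJ)/def2-SVP in the gas phase.

Back to the barrier, this time level against level. With B3LYP-D3(BJ)/def2-SVP as the reference, B3LYP/def2-SVP//B3LYP-D3(BJ)/def2-SVP gives a barrier, counted from the separated molecules, that is 7.2 kcal/mol higher, in electronic energy in the gas phase. With B3LYP-D3(BJ)/def2-SVP as the reference, M06-2X/def2-TZVP//B3LYP-D3(BJ)/def2-SVP gives a barrier, counted from the separated molecules, that is 5.9 kcal/mol higher, in electronic energy in the gas phase.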